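`CC/[C:6](=[N:8]\C1CC1)[N:7](C)[C:9](C)=O`

The bonds to make and break are C9-N8 and C9-N7, in `CC/[C:6](=[N:8]\C1CC1)[N:7](C)[C:9](C)=O>>CC/[C:6]([N:8](C1CC1)[C:9](C)=O)=[N:7]\C`. As drawn, from left to right, this step is a 1,3-shift of an acyl group between the two nitrogens of an amidine. Start with the reactant. C6 is the amidine carbon: it bears an ethyl group, a double bond to N8 and a single bond to N7. N8 carries one substituent of its own, a cyclopropyl group, a three-membered carbon ring. N7 holds a methyl group and the acetyl group, attached through C9. C9 is the carbonyl carbon of that acetyl group, bonded to a methyl group and double-bonded to oxygen. N7 and N8 are both bonded to C6. In the step, C9-N7 breaks and C9-N8 forms. The drawing also changes at C6: N7-C6 rises to a double bond, and C6-N8 drops to a single bond. New in the product, `CC/[C:6](=[N:7]\C)[N:8]([C:9](C)=O)C1CC1`: N8 bears the acetyl group beside its cyclopropyl group, and N7 is left with its methyl group and the double bond to C6. In the steps of this class one molecule passes through the saddle point; either barrier is a height above the reactant at its lowest located minimum; energies, harmonic frequencies and geometries are from B3LYP-D3(BJ)/def2-SVP, gas phase. Vibrations keep half a quantum each even at absolute zero: the zero-point energy; its change on the way to the saddle point goes into the barrier. This step's correction, -1.7 kcal/mol, is the barrier with zero-point energy, 29.4 kcal/mol, less the electronic barrier, 31.1 kcal/mol. The class is counted over 86 steps: their median correction is -1.8 kcal/mol, and four in five of them fall between -2.1 kcal/mol and -1.4 kcal/mol; the step told here lies inside that range. With only the electronic barrier of a further step in hand: take off 1.8 kcal/mol, keep 0.4 kcal/mol as margin; at least four of five counted steps lay inside. Here: 29.3 kcal/mol with the median correction, 29.4 kcal/mol by the calculation: 0.1 kcal/mol apart, inside the margin.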